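`C#CC(=C)[CH:5]([C:3]#C)[OH:1]`

Notes to self on this one. Start at C5, the reacting carbon, which carries four things as drawn: the hydroxyl oxygen O1, the hydrogen H5, an ethynyl group bonded through its inner carbon C3, and an alkenyl carbon that has a methylene end and a second ethynyl group of its own. So C5 is the carbinol carbon of a neutral open-chain alcohol, with an unsaturated carbon on each side of it. The reaction as drawn is `C#CC(=C)[CH:5]([C:3]#C)[OH:1]>>[H]/[O+:1]=[C-:5]\C(=C)C#C.C#[CH:3]`. By its class are meant the steps of two public data sets, computed anew, that share its pattern of bonds formed, broken and changed in order between the same elements.

One molecule goes in and two come out. Two bonds break and one forms, all in the same step: C5-H5 breaks, C5-C3 breaks, and C3-H5 forms. H5 therefore passes from C5 to C3, the carbon that is leaving C5. In the same step C5-O1 rises to a double bond. The saddle point has a three-membered ring of reacting atoms, C3, H5 and C5, and C5-O1 lies outside that ring.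

Nothing on the rest of the skeleton appears among the changes. The hydroxyl hydrogen stays on O1, the alkenyl carbon stays on C5, and the methylene end and both carbon-carbon triple bonds are drawn the same on each side.

What is new on the product side is this. The small fragment is acetylene, `C#[CH:3]`, in which C3 now bears the former H5. The large fragment is `[H]/[O+:1]=[C-:5]\C(=C)C#C`, in which C5 has two neighbours, O1 and the alkenyl carbon, and no hydrogen. It is drawn with a carbon-oxygen double bond, a positive formal charge on O1 and a negative formal charge on C5.

On geometries from B3LYP-D3(BJ)/def2-SVP throughout: electronic energies in the gas phase, with barriers from the minimum at the reactant end of the path. From M06-2X/def2-TZVP to ωB97M-V/def2-TZVP this step's barrier goes from 90.3 kcal/mol to 88.5 kcal/mol: by -1.8 kcal/mol. For that change the class's median is -0.8 kcal/mol over 223 steps computed alike; eight of ten lie between -2.2 kcal/mol and -0.2 kcal/mol; this step lies inside that span. A next step of this class computed alike: its barrier at M06-2X/def2-TZVP plus the class's median, give or take 1.4 kcal/mol, is what to expect at ωB97M-V/def2-TZVP: it held in eight of ten or more of these steps. On this step itself 90.3 kcal/mol with the median added gives 89.5 kcal/mol, 1.0 kcal/mol from the 88.5 kcal/mol at ωB97M-V/def2-TZVP: within that allowance; taken as it is, the barrier at M06-2X/def2-TZVP misses that at ωB97M-V/def2-TZVP by 1.8 kcal/mol; this step is itself among the 223 steps counted.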